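Which bonds change when these two molecules react, and how high is the barrier of the step? As drawn in `C[N-:4][N+:2]#[C:1]c1c(F)c(F)c(F)c(F)c1F.CN(C)[C:9]#[N:5]>>CN(C)[c:9]1[n:4](C)[n:2][c:1](-c2c(F)c(F)c(F)c(F)c2F)[n:5]1`, a methyl group sits on N4, a pentafluorophenyl ring on C1 and a dimethylamino group on C9, while N5 carries no substituent. The step drawn here, read from left to right, is a 1,3-dipolar cycloaddition of a nitrile imine to a cyano group.

In the nitrile imine, C1 is triple-bonded to N2 and N2 is singly bonded to N4; N2 bears the formal positive charge and N4 the formal negative charge. The pentafluorophenyl ring has fluorine on five of its six carbons, the sixth being the one bonded to C1. In the other reactant, C9 is triple-bonded to N5, and the nitrogen on C9 carries two methyl groups; this molecule has no formal charge.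

Two bonds form: C1-N5 joins the aryl-bearing carbon of the nitrile imine to the terminal nitrogen of the cyano group, and N4-C9 joins the methyl-bearing nitrogen to the cyano carbon. C1-N2 and N5-C9, each drawn triple in its reactant, stand in the product as ring bonds. The new ring is a neutral triazole of five atoms, running C1, N2, N4, C9, N5. Its carbons C1 and C9 bear the aryl and dimethylamino groups, N4 bears the methyl group, and N2 and N5 are ring nitrogens with no substituent.

Barriers from the separated molecules, in electronic energy, in the gas phase, on geometries optimised at B3LYP-D3(BJ)/def2-SVP. This step's barrier reads 10.4 kcal/mol at M06-2X/def2-TZVP and 8.1 kcal/mol at ωB97M-V/def2-TZVP, a move by -2.3 kcal/mol. Computed alike, 48 steps of its class show a median move of -2.0 kcal/mol; between -2.4 kcal/mol and -1.4 kcal/mol fall eight of ten moves: this step lies inside that span. The class's median added to the barrier at M06-2X/def2-TZVP estimates the barrier at ωB97M-V/def2-TZVP for a next step computed alike, 0.6 kcal/mol being the allowance: of the steps counted, eight of ten or more bear that out. 2.3 kcal/mol is this step's miss with nothing added, 0.3 kcal/mol its miss with the median added (10.4 kcal/mol gives 8.4 kcal/mol, against 8.1 kcal/mol at ωB97M-V/def2-TZVP); the second is within the allowance. None of the 48 steps counted is this step.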